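Bonds to make and break in `C[SiH:3](C)[O:1]/[CH:2]=[CH:6]\[CH:8]=[N:9]\c1ccc(C#N)cc1>>C[SiH:3](C)[N:9](c1ccc(C#N)cc1)/[CH:8]=[CH:6]\[CH:2]=[O:1]`: N9-Si3 forms and O1-Si3 breaks. That is the whole traffic at silicon. Si3 keeps its hydrogen and its two methyl groups and trades O1 for N9 as its fourth neighbour.

Write the chain out to see what the rest has to do. On the left, O1 is single-bonded to C2, C2 and C6 share a double bond, C6 and C8 share a single bond, and C8 and N9 share a double bond, with N9 carrying the aryl ring. On the right, each of those four links has swapped: C2-O1 rises to a double bond, C6-C2 drops to a single bond, C8-C6 rises to a double bond, and N9-C8 drops to a single bond.

So silicon goes from one end of a five-atom chain (O1, C2, C6, C8, N9) to the other, and both double bonds shift along that chain. The left side reads as a silyl enol ether joined to an imine. The right side reads as an aldehyde at C2 joined to an enamine whose nitrogen holds the silicon.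

Stereo as drawn: O1 and C8 are cis across the double bond of the reactant's chain, and N9 and C2 are cis across the double bond of the product's chain. Neither side bears a formal charge, and the atoms on both sides are identical, so this is an isomerisation.

How high is the pass that takes silicon from O1 to N9?

Each number in a solvent rests on single points at the gas-phase geometries, in electronic energy at B3LYP-D3(BJ)/def2-SVP, and is set against the gas phase; the barrier is counted from the minimum at the reactant end of the path; up to 0.5 kcal/mol counts as about the same.

For this step the calculation finds a barrier of 8.4 kcal/mol in the gas phase.

In the conductor-like model acetonitrile lowers the barrier by 1.3 kcal/mol and toluene lowers it by 0.7 kcal/mol.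

The aryl ring on N9 is a six-membered carbon ring with a cyano group at the position opposite the carbon that bears N9, and none of its bonds changes in this step.

In SMD acetonitrile lowers the barrier by 1.5 kcal/mol and toluene lowers it by 0.6 kcal/mol.

For each solvent the two continuum models, the conductor-like one and SMD, give barriers within 0.5 kcal/mol of each other.

The charges are IAO charges.

The labelled atoms are the chain atoms O1, C2, C6, C8 and N9 plus the silicon Si3: N9-Si3 forms, O1-Si3 breaks, C8-C6 and C2-O1 rise to double bonds, and N9-C8 and C6-C2 drop to single bonds.

The labelled atoms bear about as much charge, whatever its sign, at the transition state as at the reactant end of the path.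

Take 100 steps computed alike whose labelled atoms bear about as much charge, signs aside, at the transition state: acetonitrile in the conductor-like model lowers the barrier in 51 of them, leaves it about the same in 33 and raises it in 16; this step is among the 51 with the lower barrier; in SMD acetonitrile lowers this step's barrier.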